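The forecaster thought of a closed array of atoms on seeing the two structures. The step runs from left to right as `Cc1ccc(/[CH:6]=[CH:4]/[CH2:7][O:3][C:2](C)=[CH2:5])cc1>>Cc1ccc([C@H:6]([CH2:5][C:2](C)=[O:3])[CH:4]=[CH2:7])cc1`. The step drawn here, read from left to right, is a Claisen-type [3,3]-sigmatropic rearrangement of an allyl vinyl or allyl aryl ether, sulfide or amine.

What do the structures themselves say? In the reactant O3 links C2 to C7. C2 carries a methyl group and is doubly bonded to the terminal C5. C7 is a methylene group joined to C4, C4 is doubly bonded to C6, and C6 bears the para-methylphenyl group. Counting along the chain from C5 through C2, O3, C7 and C4 to C6 gives six atoms, and C5 and C6 are its two ends. In the product C5-C6 is the new bond and O3-C7 is lost. C2-O3 rises to a double bond, and so does C7-C4. C5-C2 drops to a single bond, and so does C4-C6. C2 is now a carbonyl carbon that keeps its methyl group, and C6 is a stereocentre that keeps its aryl group.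

How high should the climb be? The forecaster reasoned that the methyl group on C2 would stabilise the developing carbonyl. It expected this to ease the step. It also expected the aryl group on C6 to have only a mild effect on the barrier.

What lengths should the two changing bonds have at the saddle point? The forecaster reasoned that the aryl group would keep C6 planar for as long as possible. It expected C5-C6 to stay long on that account. It also expected partial radical or cationic character to develop on the allyl fragment as O3-C7 loosened, with the aryl group stabilising that character. The forecaster pictured O3-C7 as clearly stretched.

Where on the path should the saddle point lie? The forecaster reasoned that a strongly exothermic step should favour the reactant side of the midpoint. It judged that the long forming bond and the stretched breaking bond should weigh against this. The forecaster concluded that the transition state should be central.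

The height comes first. The setting, unless another is named: electronic energy with zero-point energy, PBE0-D3(BJ)/def2-TZVP//B3LYP-D3(BJ)/def2-SVP, the gas phase, with a barrier measured from the reactant at its lowest located minimum. For this step the calculation gives a 27.4 kcal/mol barrier in electronic energy with zero-point energy above the reactant at its lowest located minimum at PBE0-D3(BJ)/def2-TZVP//B3LYP-D3(BJ)/def2-SVP in the gas phase. The blind forecast of 26.5 kcal/mol for the barrier in electronic energy with zero-point energy above the reactant at its lowest located minimum at PBE0-D3(BJ)/def2-TZVP//B3LYP-D3(BJ)/def2-SVP in the gas phase proved 0.9 kcal/mol too low, which counts as a hit. Past the saddle point the path ends with a reaction energy of -15.4 kcal/mol in electronic energy with zero-point energy between the reactant and the product, each at its lowest located minimum at PBE0-D3(BJ)/def2-TZVP//B3LYP-D3(BJ)/def2-SVP in the gas phase.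

Now the geometry of the saddle point. The reacting atoms form a ring of six atoms there, and the ring is a chair. For the new bond, the product has C5-C6 measuring 1.55 Å at the product end of the path, and the optimised saddle point has C5-C6 measuring 2.37 Å at the transition state. The forecast of 2.33 Å for C5-C6 proved 0.04 Å too short, which counts as a hit.

The other end of the ring comes next. The reactant has O3-C7 measuring 1.42 Å at the reactant end of the path, and the saddle point has O3-C7 measuring 1.97 Å at the transition state. The forecast of 1.93 Å for O3-C7 proved 0.04 Å too short, which counts as a hit.

That leaves the place of the saddle point on the path. The charges are IAO charges and the bond orders are of Wiberg's kind, in the IAO basis, at B3LYP-D3(BJ)/def2-SVP. How far has each bond come? The calculation assigns C5-C6 with a bond order of 0.29 at the transition state and O3-C7 with a bond order of 0.39. Then come C2-O3 with a bond order of 1.38 and C7-C4 with a bond order of 1.44. The remaining pair comes in with C5-C2 with a bond order of 1.48 and C4-C6 with a bond order of 1.45.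

As a share of the whole change, C5-C6 has made 30% of its change in bond order, and O3-C7 has made 59% of its change in bond order. The two forming and breaking bonds have made 44% of their change in bond order on average, with a synchronicity of 0.68 at the transition state. At the transition state, C5-C6 is less advanced than O3-C7. Along the path O3-C7 changes before C5-C6, and the path runs in one stage. The blind forecast that the transition state would be central holds: the saddle point is central.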